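Step to keep in mind: `CC[C:6]#[N+:5][CH2-:4].C[C:3]#[C:7]C1OCCO1>>CC[C:6]1=[N:5][CH2:4][C:3](C)=[C:7]1C1OCCO1`.

The forecaster's first thought on seeing the structures was that the left-hand molecule would be a high-energy and highly reactive species. As drawn, from left to right, this step is a 1,3-dipolar cycloaddition of a nitrile ylide to an alkyne. Partner A is `[CH2-:4][N+:5]#[C:6]CC`, which bears C4, N5 and C6, and partner B is `C[C:3]#[C:7]C1OCCO1`, which bears C3 and C7.

Reading the drawing before anything else: partner A is a chain of C4, N5 and C6, with a formal plus on N5, a formal minus on C4 and an ethyl group on C6. Partner B has a methyl group on C3 and, on C7, a ring holding two oxygen atoms. C7-C3 is drawn triple in partner B and double in the product. Two bonds form, C6-C7 and C4-C3, and they close a new ring through N5. In the product N5 is doubly bonded to C6, and C4 is a methylene group in the ring.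

The forecaster thought that partner A would be a strongly nucleophilic dipole, with its highest occupied orbital large on C4, but was probably mistaken in taking C4 for the nucleophilic end, which in a simple nitrile ylide is usually the nitrile carbon, C6. On the forecaster's premise, C4 should lead the attack, and its bond to C3 should be the more advanced one. The forecaster expected C4-C3 to be the shorter forming bond at the transition state. It reasoned from the same premise that C6, taken as electrophilic, would trail C4, taken as nucleophilic. The forecaster argued that the acetal on C7 would retard the approach of that carbon as well, so C6-C7 should be noticeably longer. The forecaster judged that the acetal would make partner B a weak acceptor at best, and it expected the difference between the two bonds to stay moderate. The forecaster reasoned that two strong sigma bonds made from two pi bonds would render the step strongly exothermic. It concluded that the transition state should be early, with long forming bonds. It expected the reactive dipole to set the height of the barrier above the weakly bound encounter complex.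

Now to the calculation and the optimised saddle point. This structure has C6-C7 measuring 2.42 Å at the transition state. The forecast of 2.55 Å for C6-C7 proved 0.13 Å too long, which counts as a hit. For the other new bond the calculation has C4-C3 measuring 2.57 Å. The forecast of 2.25 Å for C4-C3 proved 0.32 Å too short. The guess that C4-C3 would be the shorter forming bond did not hold. The finished ring holds C6-C7 measuring 1.49 Å at the product end of the path and C4-C3 measuring 1.51 Å.

Turning to energies, unless something else is named, barriers are counted from the complex of the two partners and given in electronic energy, in the gas phase, at ωB97M-V/def2-TZVP//B3LYP-D3(BJ)/def2-SVP. Across the whole step the calculation has a -92.9 kcal/mol reaction energy at ωB97M-V/def2-TZVP//B3LYP-D3(BJ)/def2-SVP in the gas phase, in electronic energy, between the minima at the two ends of the path. The climb to the saddle point comes out as a barrier of 11.4 kcal/mol at ωB97M-V/def2-TZVP//B3LYP-D3(BJ)/def2-SVP in the gas phase, in electronic energy, above the complex of the two partners. The blind forecast of 12.0 kcal/mol for the barrier in electronic energy above the complex of the two partners at ωB97M-V/def2-TZVP//B3LYP-D3(BJ)/def2-SVP in the gas phase proved 0.6 kcal/mol too high, which counts as a hit.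

What does the saddle point look like electronically? Here by bond order is meant the Wiberg bond order in the IAO basis, by charge the IAO charge, at B3LYP-D3(BJ)/def2-SVP. Between the partners, partner A has given up 0.12 e of charge at the transition state, and partner B has taken up 0.12 e of charge at the transition state. On the frontier orbitals, the gap from the HOMO of partner A to the LUMO of partner B at B3LYP-D3(BJ)/def2-SVP, 6.2 eV, is smaller than the gap from the HOMO of partner B to the LUMO of partner A at B3LYP-D3(BJ)/def2-SVP, 6.9 eV.

Next, the bonds themselves. The two new bonds show C6-C7 with a bond order of 0.19 at the transition state and C4-C3 with a bond order of 0.19. Inside the partners the saddle point has C7-C3 with a bond order of 2.58 and C4-N5 with a bond order of 1.46. On average the two forming bonds stand at 18% of their change in bond order. The calculation also reports a synchronicity of 0.99 at the transition state. At the transition state, C4-C3 and C6-C7 are about equally far along. The blind forecast that the transition state would be early holds: the transition state is early.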